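`Cl[C:8]1=[C:5](c2ccccc2)[CH2:3][C:4](=[O:2])[CH2:9]1`

Study notes, ring ketone losing its carbonyl.

Start with who sits where. C8 bears the chlorine and C5 bears the phenyl group, and these two carbons share the one double bond of the five-membered ring. C3 and C9 are the methylene groups, with C3 next to C5 and C9 next to C8. Both methylene groups are bonded to the carbonyl carbon C4, which carries O2. So the ketone carbon is linked to the double bond through a methylene on each side, and those two sides differ as drawn: one path from C4 reaches the phenyl-bearing carbon, the other reaches the chlorine-bearing carbon.

The reaction as drawn: `Cl[C:8]1=[C:5](c2ccccc2)[CH2:3][C:4](=[O:2])[CH2:9]1>>[O+:2]#[C-:4].Cl[C:8](=[CH2:9])[C:5](c1ccccc1)=[CH2:3]`.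

Now count what changes. On the right, C4 and O2 have left as carbon monoxide, `[C-:4]#[O+:2]`, and the other four ring carbons form an open chain, `[CH2:9]=[C:8](Cl)[C:5](=[CH2:3])c1ccccc1`. The chain runs C9, C8, C5, C3. To get there, C9-C4 and C3-C4 must break, so two bonds break, and no new bond forms anywhere. Each broken bond joins a methylene carbon to C4. C9-C8 rises to a double bond. C5-C3 rises to a double bond. C8-C5 drops to a single bond, so the double bond of the ring is gone and the chain has one double bond at each end. C4-O2, a double bond in the ketone, ends as the triple bond drawn for carbon monoxide, with a formal plus on O2 and a formal minus on C4. The chlorine stays on C8 and the phenyl group stays on C5. C3 and C9 each keep their two hydrogens and become the methylene ends of the chain.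

That is one step, taking one ring ketone to two products. How high is its barrier?

Each number in a solvent rests on single points at the gas-phase geometries, in electronic energy at B3LYP-D3(BJ)/def2-SVP, and is set against the gas phase; the barrier is counted from the minimum at the reactant end of the path; up to 0.5 kcal/mol counts as about the same. The calculation finds a barrier of 56.6 kcal/mol in the gas phase for this loss of carbon monoxide. In acetonitrile the conductor-like model raises the barrier by 1.7 kcal/mol and SMD raises it by 3.7 kcal/mol. In toluene the conductor-like model raises the barrier by 0.9 kcal/mol and SMD raises it by 3.2 kcal/mol. In the conductor-like model the barrier comes out 0.8 kcal/mol higher in acetonitrile than in toluene. The charges are IAO charges. The labelled atoms are the ring carbons C3, C4, C5, C8 and C9 and the carbonyl oxygen O2; at them C9-C4 and C3-C4 break, C9-C8 and C5-C3 rise to double bonds, C8-C5 drops to a single bond, and C4-O2 ends as a triple bond. Signs aside, the labelled atoms bear 0.43 e less charge at the transition state than at the reactant end of the path. Of every 100 steps computed alike whose labelled atoms bear over 0.10 e less charge, signs aside, at the transition state, acetonitrile in the conductor-like model lowers the barrier in 31, leaves it about the same in 36 and raises it in 33: this step is one of the 33 with the higher barrier; in SMD acetonitrile raises this step's barrier.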